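How do these two molecules become a ring, and what does that step cost: `[CH:8]#[N+:4][CH2-:5].CO[CH:3]=[CH2:6]>>CO[C@@H:3]1[CH:8]=[N:4][CH2:5][CH2:6]1`?

Let us start with what the drawing shows. C3 carries a methoxy group through its oxygen, and C6, at the other end of the same double bond, carries only hydrogens. In the second molecule N4 stands between two carbons: C8, a terminal carbon with one hydrogen, joined to N4 by a triple bond, and C5, a methylene end with a formal negative charge. N4 itself bears a formal positive charge.

The step drawn here, read from left to right, is a 1,3-dipolar cycloaddition of a nitrile ylide to an alkene.

Partner A is `[CH:8]#[N+:4][CH2-:5]`, which bears N4, C5 and C8, and partner B is `[CH2:6]=[CH:3]OC`, which bears C3 and C6. Now compare the two sides of the drawing. C8-C3 forms, C5-C6 forms, C3-C6 drops to a single bond, and N4-C8 drops from a triple to a double bond. The product is a five-membered ring made of C3, C8, N4, C5 and C6, with the methoxy group still on C3.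

That leaves several questions open. How far apart are the reacting carbons at the top of the path? Has one new bond come further than the other? Which partner gives electrons to which?

By bond order is meant the Wiberg bond order in the IAO basis, by charge the IAO charge, at B3LYP-D3(BJ)/def2-SVP. The saddle point, with a single imaginary frequency of 452i cm-1, has C8-C3 at 2.45 Å and C5-C6 at 2.36 Å at the transition state. Turning to the bond orders there, the bond order of C8-C3 at the transition state, 0.25, and that of C5-C6, 0.29, are about the same. At the transition state, C5-C6 and C8-C3 are about equally far along. On average the two forming bonds stand at 27% of their change in bond order at the transition state, and this is an early transition state. Along the whole route, the path runs in one stage.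

On the orbital side, the gap from the HOMO of partner A to the LUMO of partner B at B3LYP-D3(BJ)/def2-SVP, 6.7 eV, is larger than the gap from the HOMO of partner B to the LUMO of partner A at B3LYP-D3(BJ)/def2-SVP, 5.9 eV.

How high is the climb, then, and where does the step finish? Energies are given in free energy (low modes after Grimme, 1 atm) at ωB97X-D/def2-SVP//B3LYP-D3(BJ)/def2-SVP in the gas phase and a barrier is counted from the separated molecules, unless something else is named. The calculation finds a barrier that comes to 24.1 kcal/mol in free energy (low modes after Grimme, 1 atm) above the separated molecules at ωB97X-D/def2-SVP//B3LYP-D3(BJ)/def2-SVP in the gas phase. The step ends with a reaction energy of -54.6 kcal/mol in free energy (low modes after Grimme, 1 atm) between the separate, relaxed molecules of the two sides at ωB97X-D/def2-SVP//B3LYP-D3(BJ)/def2-SVP in the gas phase.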